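`C[CH2:2][C:3](=O)C1[N:4]=[N:9]1`

Two bonds have to be made, C2-N9 and C3-N4, and one has to be given up: C2-C3 breaks. The reactant `C[CH2:2][C:3](=O)C1[N:4]=[N:9]1` carries an ethyl ketone on the carbon of a three-membered ring that also holds N4 and N9, drawn with a double bond between them. In the product `C[CH2:2][N:9]1[C@@H]2[N:4]1[C:3]2=O` the ethyl group stands on N9, the carbonyl carbon C3 is bonded to N4, and N4-N9 drops to a single bond.

What does the saddle point look like? The methylene carbon C2 leaves C3 for N9 while C3 turns to N4, so the reacting atoms C2, C3, N4 and N9 form a ring of four atoms at the transition state. The saddle point and the minima on both sides of it were optimised at B3LYP-D3(BJ)/def2-SVP; every other level is a single point on those geometries.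

How are the energies counted? Throughout, barriers are counted from the minimum at the reactant end of the path; unless something else is named they are given in electronic energy, in the gas phase, at B3LYP-D3(BJ)/def2-SVP.

How high is the barrier at the level of the geometries? For this migration the calculation finds a barrier of 79.7 kcal/mol in electronic energy above the minimum at the reactant end of the path at B3LYP-D3(BJ)/def2-SVP in the gas phase.

What remains of it when the dispersion term is left out? On the same geometries the step has a barrier of 79.6 kcal/mol in electronic energy above the minimum at the reactant end of the path at B3LYP/def2-SVP//B3LYP-D3(BJ)/def2-SVP in the gas phase. Stated as a difference, at B3LYP-D3(BJ)/def2-SVP, in electronic energy, the D3(BJ) dispersion term moves the barrier, counted from the minimum at the reactant end of the path, by 0.2 kcal/mol, which counts as about the same.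

What do the two other levels give for the same saddle point? One of them returns a barrier of 86.2 kcal/mol in electronic energy above the minimum at the reactant end of the path at M06-2X/def2-TZVP//B3LYP-D3(BJ)/def2-SVP in the gas phase. The other comes out with a barrier of 86.4 kcal/mol in electronic energy above the minimum at the reactant end of the path at ωB97M-V/def2-TZVP//B3LYP-D3(BJ)/def2-SVP in the gas phase.

Where does the product end of the path lie? At the level of the geometries the step has a reaction energy of 38.6 kcal/mol in electronic energy between the minima at the two ends of the path at B3LYP-D3(BJ)/def2-SVP in the gas phase. The next level in the series has a reaction energy of 37.8 kcal/mol in electronic energy between the minima at the two ends of the path at B3LYP/def2-SVP//B3LYP-D3(BJ)/def2-SVP in the gas phase. Then comes a reaction energy of 36.5 kcal/mol in electronic energy between the minima at the two ends of the path at M06-2X/def2-TZVP//B3LYP-D3(BJ)/def2-SVP in the gas phase. The series closes with a reaction energy of 37.8 kcal/mol in electronic energy between the minima at the two ends of the path at ωB97M-V/def2-TZVP//B3LYP-D3(BJ)/def2-SVP in the gas phase.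

How do the barriers stand against the geometry's own level? In the same order of levels, going from B3LYP-D3(BJ)/def2-SVP to M06-2X/def2-TZVP//B3LYP-D3(BJ)/def2-SVP, in electronic energy in the gas phase, raises the barrier, counted from the minimum at the reactant end of the path, by 6.5 kcal/mol. Likewise, going from B3LYP-D3(BJ)/def2-SVP to ωB97M-V/def2-TZVP//B3LYP-D3(BJ)/def2-SVP, in electronic energy in the gas phase, raises the barrier, counted from the minimum at the reactant end of the path, by 6.7 kcal/mol.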